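`CO[c:2]1[cH:9][cH:6]o[cH:7]1.COC(=O)[CH:5]=[O:8]`

How do I read this step from its structures, and what does its barrier tell me?

Start with the ring in which the bonds change: at the saddle point the reacting atoms C6, C9, C2, C7, O8 and C5 form a ring of six atoms, in the reaction `CO[c:2]1[cH:9][cH:6]o[cH:7]1.COC(=O)[CH:5]=[O:8]>>COC(=O)[C@@H:5]1[C@H:6]2O[C@H:7]([C:2](OC)=[CH:9]2)[O:8]1`. The step drawn here, read from left to right, is a hetero-Diels-Alder reaction of a diene with a heterodienophile.

The diene is `CO[c:2]1[cH:9][cH:6]o[cH:7]1`, a furan. Its ring oxygen is bonded to C6 and C7, the two ends of the diene, and each of these carbons bears a hydrogen. C2, next to C7, carries a methoxy group, and C9, between C2 and C6, carries a hydrogen. The heterodienophile is `COC(=O)[CH:5]=[O:8]`, an aldehyde: C5 is double-bonded to O8 and bears a hydrogen and the methoxycarbonyl group.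

C6-C5 forms, joining the diene end C6 to the aldehyde carbon, and C7-O8 forms, joining the other end to the aldehyde oxygen. C2-C7 drops to a single bond, C6-C9 drops to a single bond, and C5-O8 drops to a single bond, while C9-C2 rises to a double bond. The transition state is endo, with methoxycarbonyl as reference group, and s-cis. The product `COC(=O)[C@H:5]1[O:8][C@@H:7]2O[C@H:6]1[CH:9]=[C:2]2OC` is bicyclic: a new bridge of C5 and O8 spans C6 and C7, both now saturated.

In this class two molecules meet at the saddle point; level, geometries and harmonic frequencies: B3LYP-D3(BJ)/def2-SVP; ideal gases, 298.15 K, 1 atm each; barriers count from the separated molecules. From electronic to Gibbs free energy a barrier adds three changes: zero-point energy, thermal enthalpy, and entropy times minus the temperature. +15.2 kcal/mol: that is the correction of this step, whose barrier is 11.7 kcal/mol in electronic energy and 26.9 kcal/mol in free energy. By itself the entropy term is +14.3 kcal/mol: two molecules that moved freely are one unit at the saddle point, and that motion is now vibration. 630 steps of the class are counted: their median correction is +15.1 kcal/mol, and four of five run from +14.2 kcal/mol to +15.9 kcal/mol; this step's correction lies inside that range. For a further step of the class: its electronic barrier plus 15.1 kcal/mol, margin 0.9 kcal/mol: enough in at least four of five counted steps. The rule's answer for this step is 26.8 kcal/mol, the calculated barrier 26.9 kcal/mol; they part by 0.1 kcal/mol: inside the margin.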